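We have two bonds to make in `CCC[C:7]#[N+:8][S-:1].CO[CH:3]=[CH2:4]>>CCC[C:7]1=[N:8][S:1][CH2:4][C@H:3]1OC`: C7-C3 and S1-C4. Let us read the left side slowly. One molecule, `CCC[C:7]#[N+:8][S-:1]`, carries a propyl chain on C7, a positive charge on N8 and a negative charge on the terminal S1. The other, `[CH2:4]=[CH:3]OC`, carries a methoxy group on C3 and a methylene end at C4. Every atom on the left reappears on the right. In the same step C3-C4 drops to a single bond, and C7-N8, drawn triple on the left, stands double on the right. The product, `CCC[C:7]1=[N:8][S:1][CH2:4][C@H:3]1OC`, holds a five-membered ring of C7, N8, S1, C4 and C3.

The step drawn here, read from left to right, is a 1,3-dipolar cycloaddition of a nitrile sulfide to an alkene.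

The saddle point and the minima on both sides were optimised at B3LYP-D3(BJ)/def2-SVP, and every other level we bring in is a single point on those structures. So what do we want to know? How high is the barrier on the way to that ring? How much does the number differ from level to level? And what lies between the two ends of the path?

Let us fix the convention on the board: barriers are counted from the separated molecules; unless something else is named they are given in electronic energy, in the gas phase, at B3LYP-D3(BJ)/def2-SVP.

We take the shifts as the opening business. Set against B3LYP-D3(BJ)/def2-SVP, B3LYP/6-31G(d)//B3LYP-D3(BJ)/def2-SVP raises the barrier, counted from the separated molecules, by 9.2 kcal/mol, both in electronic energy in the gas phase. For the second entry, set against B3LYP-D3(BJ)/def2-SVP, M06-2X/6-311+G(d,p)//B3LYP-D3(BJ)/def2-SVP raises the barrier, counted from the separated molecules, by 4.9 kcal/mol, both in electronic energy in the gas phase. For the third entry, set against B3LYP-D3(BJ)/def2-SVP, PBE0-D3(BJ)/def2-TZVP//B3LYP-D3(BJ)/def2-SVP raises the barrier, counted from the separated molecules, by 1.8 kcal/mol, both in electronic energy in the gas phase. And for the final entry, set against B3LYP-D3(BJ)/def2-SVP, ωB97X-D/def2-TZVP//B3LYP-D3(BJ)/def2-SVP raises the barrier, counted from the separated molecules, by 7.2 kcal/mol, both in electronic energy in the gas phase.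

Where, then, do the barriers themselves stand, taken in that same order of levels? Keeping the structures of the saddle point and of the minima on both sides as B3LYP-D3(BJ)/def2-SVP gave them, the barrier in electronic energy above the separated molecules in the gas phase is 7.9 kcal/mol at B3LYP-D3(BJ)/def2-SVP, 17.1 kcal/mol at B3LYP/6-31G(d), 12.8 kcal/mol at M06-2X/6-311+G(d,p), 9.6 kcal/mol at PBE0-D3(BJ)/def2-TZVP and 15.1 kcal/mol at ωB97X-D/def2-TZVP.

Now we turn to the other end of the path, the ring itself set against the two starting molecules. We open this column on the board with a reaction energy of -38.7 kcal/mol in electronic energy between the separate, relaxed molecules of the two sides at B3LYP-D3(BJ)/def2-SVP in the gas phase. Written beneath it comes a reaction energy of -30.7 kcal/mol in electronic energy between the separate, relaxed molecules of the two sides at B3LYP/6-31G(d)//B3LYP-D3(BJ)/def2-SVP in the gas phase. The next line carries a reaction energy of -41.2 kcal/mol in electronic energy between the separate, relaxed molecules of the two sides at M06-2X/6-311+G(d,p)//B3LYP-D3(BJ)/def2-SVP in the gas phase. Then we write down a reaction energy of -45.2 kcal/mol in electronic energy between the separate, relaxed molecules of the two sides at PBE0-D3(BJ)/def2-TZVP//B3LYP-D3(BJ)/def2-SVP in the gas phase. The column closes with a reaction energy of -41.9 kcal/mol in electronic energy between the separate, relaxed molecules of the two sides at ωB97X-D/def2-TZVP//B3LYP-D3(BJ)/def2-SVP in the gas phase.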